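How high is the barrier for the ring motion in this molecule? The drawing gives the starting point: `N[C@@H](Cn1cnc2c(-n3cccc3)ncnc21)[CH2:5][N:6]1[CH2:2][CH2:3][N:1](C(c2ccccc2)c2ccccc2)[CH2:7][CH2:4]1`. The ring runs C4-C7-N1-C3-C2-N6 and closes through the bond from N6 to C4, and these ring atoms form the moving part. N1 carries a diphenylmethyl group. N6 carries a chain through C5 that bears a free amino group and ends at a fused aromatic ring system carrying a pyrrole ring. What happens here is a piperazine ring passing out of its chair. In the chair, C5 on N6 is equatorial. The origin of both geometries and energies is OrbMol v2 (a neural network potential).

The forecaster read the ring, with its tertiary amine nitrogens N1 and N6 among methylene carbons, as a somewhat softer cyclohexane, reasoning that although the carbon–nitrogen bonds were shorter, lone pairs replaced axial hydrogens and removed some eclipsing cost. On that view the barrier was placed slightly below the cyclohexane value. The diphenylmethyl group on N1 was the forecaster's main concern: it was kept equatorial in the chair and pseudo-equatorial along the path, with C3 and C7 taking on a little extra crowding as torsions closed. The chain through C5 was judged flexible enough to rotate away, and any weak hydrogen bond from its free amine was thought to persist at both ends and largely cancel. The forecaster added that pyramidal nitrogens could flatten a little and ease the passage. The end form, taken for a twist-boat, was thought to keep part of its torsional strain and perhaps to lose or regain some dispersion contact between the phenyl rings and the ring hydrogens, and the forecaster left it a reverse barrier well below the forward one.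

A chair lies at the start and a boat-like form at the end. Values are gas-phase electronic energy, measured from the starting form. The path opens with a climb of 12.5 kcal/mol to the saddle point. The path was traced from a single starting conformer. The step ends 7.9 kcal/mol above its start, which leaves a barrier of 4.6 kcal/mol for the way back. The other chair lies beyond this step and was not calculated. At the saddle point the total of the bond angles around N6 comes to 353°; it is about 335° in the chair and about 340° in the boat-like form. At the saddle point the total of the bond angles around N1 comes to 347°; it is about 350° in the chair and about 350° in the boat-like form. The potential was built to copy ωB97M-V in def2-TZVPD. Set beside the forecast, the guess for the barrier, 10.5 kcal/mol, turned out 2.0 kcal/mol too low. For the end minus the start the guess stood at 6.0 kcal/mol, 1.9 kcal/mol too low.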